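`O=[N+]([O-])c1ccc([C@@H:2]2[CH:1]=[CH:5][O:6]2)cc1`

Let us begin with what sits where, before anything moves. C2 carries one hydrogen and a benzene ring with a nitro group at the opposite position of that ring, and it is also bonded to O6 and to C1. C1 and C5 each carry one hydrogen and share a double bond. O6 bridges C5 and C2. The molecule holds a four-membered ring with one oxygen in it. Besides the hydrogens, the one substituent on the reacting atoms is that benzene ring on C2.

Here is the step on the board: `O=[N+]([O-])c1ccc([C@@H:2]2[CH:1]=[CH:5][O:6]2)cc1>>O=[N+]([O-])c1ccc(/[CH:2]=[CH:1]/[CH:5]=[O:6])cc1`.

The step drawn here, read from left to right, is a four-electron ring opening of a 2H-oxete.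

Reading the two sides against each other, O6-C2 breaks, O6-C5 rises to a double bond, C1-C2 rises to a double bond, and C5-C1 drops to a single bond. C5 ends as the carbon of an aldehyde, and C2 stays on the benzene ring.

So what do we want to know? How high is the saddle point between these two structures? How far does that number move as we change the kind of energy? And from which point do we count it?

We fix our convention now: energies are given in electronic energy at ωB97M-V/def2-TZVP//B3LYP-D3(BJ)/def2-SVP in the gas phase, unless something else is named, and a barrier is counted from the reactant at its lowest located minimum. The saddle point comes out with a 22.7 kcal/mol barrier in electronic energy above the reactant at its lowest located minimum at ωB97M-V/def2-TZVP//B3LYP-D3(BJ)/def2-SVP in the gas phase.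

Now we walk through the kinds of energy, one at a time, keeping the same saddle point. Zero-point energy is the first term we bring in, and the calculation places a 21.4 kcal/mol barrier in electronic energy with zero-point energy above the reactant at its lowest located minimum at ωB97M-V/def2-TZVP//B3LYP-D3(BJ)/def2-SVP in the gas phase on the board. Enthalpy comes next, with a 21.3 kcal/mol barrier in enthalpy above the reactant at its lowest located minimum at ωB97M-V/def2-TZVP//B3LYP-D3(BJ)/def2-SVP in the gas phase. Free energy is our third stop, and here we write a 21.7 kcal/mol barrier in free energy (harmonic, 1 atm) above the reactant at its lowest located minimum at ωB97M-V/def2-TZVP//B3LYP-D3(BJ)/def2-SVP in the gas phase. Our fourth entry treats the low modes separately, and it stands as a 21.5 kcal/mol barrier in free energy (low modes after Grimme, 1 atm) above the reactant at its lowest located minimum at ωB97M-V/def2-TZVP//B3LYP-D3(BJ)/def2-SVP in the gas phase.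

The standard state of a dissolved species is the reference concentration to which its free energy is referred, where a gas is referred to a reference pressure. Our next entry uses that concentration, and we write a 21.7 kcal/mol barrier in free energy (harmonic, 1 M) above the reactant at its lowest located minimum at ωB97M-V/def2-TZVP//B3LYP-D3(BJ)/def2-SVP in the gas phase. Beside it goes a 21.5 kcal/mol barrier in free energy (low modes after Grimme, 1 M) above the reactant at its lowest located minimum at ωB97M-V/def2-TZVP//B3LYP-D3(BJ)/def2-SVP in the gas phase.

Now the starting point of the count. Every barrier so far counts from the same zero, the one we named at the outset. The path also has a starting point of its own, and from there the calculation places a 22.7 kcal/mol barrier in electronic energy above the minimum at the reactant end of the path at ωB97M-V/def2-TZVP//B3LYP-D3(BJ)/def2-SVP in the gas phase.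

Where does the step lead? We note a reaction energy in electronic energy between the minima at the two ends of the path at B3LYP-D3(BJ)/def2-SVP in the gas phase that comes to -32.1 kcal/mol. We finish with a reaction energy in electronic energy between the minima at the two ends of the path at ωB97M-V/def2-TZVP//B3LYP-D3(BJ)/def2-SVP in the gas phase that comes to -26.0 kcal/mol.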